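`FC(F)(F)[C:5]1=[C:7](c2ncco2)[CH2:3][N:1]=[N:2][CH2:6]1`

Look for the bonds C3-N1 and C6-N2 in this reaction: `FC(F)(F)[C:5]1=[C:7](c2ncco2)[CH2:3][N:1]=[N:2][CH2:6]1>>FC(F)(F)[C:5]([C:7](c1ncco1)=[CH2:3])=[CH2:6].[N:1]#[N:2]`. As drawn, from left to right, this step is a retro-Diels-Alder loss of dinitrogen from a 3,6-dihydropyridazine to a diene. Both of those bonds break, and that is the whole list of bonds to be broken. Is any new bond made? No pair of atoms that stands apart in the reactant is joined in the products.

What is the reactant, then? It is a six-membered ring, and you walk round it as C3, N1, N2, C6, C5, C7. N1 and N2 are joined by a double bond, and each nitrogen carries one methylene carbon: C3 on N1, C6 on N2. The other double bond of the ring lies between C5 and C7. What sits on those two carbons? C5 bears the trifluoromethyl group, and C7 bears an oxazole ring, joined through the carbon that stands between its oxygen and its nitrogen.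

Which products do you get? One is dinitrogen, `[N:1]#[N:2]`, in which N2-N1 rises to a triple bond. The other is the open-chain diene `[CH2:3]=[C:7]([C:5](=[CH2:6])C(F)(F)F)c1ncco1`. In it C3-C7 rises to a double bond, C5-C6 rises to a double bond, and C7-C5 drops to a single bond. C3 and C6 are its two methylene ends, and C7 and C5 are its inner carbons.

A barrier is counted from the reactant at its lowest located minimum; barriers are told in electronic energy, at B3LYP-D3(BJ)/def2-SVP; nothing was optimised in a solvent model: the gas-phase geometries are kept, and the energy in such a model is computed on them as they are. For this step a barrier of 10.8 kcal/mol in the gas phase stands beside one of 12.5 kcal/mol in a conductor-like polarizable continuum model of acetonitrile: the change of medium shifts the barrier by +1.7 kcal/mol. Across the 345 steps counted in this class, this change of medium moves the barrier by +1.9 kcal/mol in the median; +0.8 kcal/mol to +2.3 kcal/mol covers eight of ten steps; this step, itself counted, lies within that span. With a further step of the class in view, the barrier in the gas phase plus 1.9 kcal/mol serves as the estimate of the one in the conductor-like model of acetonitrile, plus or minus 1.1 kcal/mol, the farthest that the span runs from its median; the margin tells how well the one medium's barrier can stand in for the other's, nothing on the continuum model's accuracy; the margin of this class is larger than half of its median shift (1.1 kcal/mol against 1.9 kcal/mol): in eight of ten counted steps the barrier shifts the same way, by +0.8 kcal/mol at one end and +2.3 kcal/mol at the other. This step's barrier by the rule is 10.8 kcal/mol plus 1.9 kcal/mol, which is 12.7 kcal/mol, beside 12.5 kcal/mol computed in the conductor-like model of acetonitrile, so that 0.2 kcal/mol lies between the two, inside the margin; had nothing been added, 1.7 kcal/mol would lie between the two.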